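`C[C:3]([CH:4]=[CH2:5])=[CH2:9].C/[CH:7]=[CH:1]/C=O`

Let us draw the ring of six atoms in which the bonds change at the saddle point: C5, C4, C3, C9, C7, C1, and back to C5. Four of these atoms belong to the diene `C[C:3]([CH:4]=[CH2:5])=[CH2:9]`, which carries its methyl group on C3. The other two, C7 and C1, belong to the dienophile `C/[CH:7]=[CH:1]/C=O`; C7 bears a methyl group and C1 bears the aldehyde group. The diene reacts in its s-cis shape and the transition state is the endo one.

Now we read the changes off the drawn structures. C5-C1 forms. C9-C7 forms. C5-C4 drops to a single bond, and C3-C9 drops to a single bond as well. C4-C3 rises to a double bond. C1-C7 drops to a single bond. What we are left with is the cyclohexene `CC1=CC[C@H](C=O)[C@@H](C)C1`, with the aldehyde group and the methyl group on neighbouring ring carbons.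

So much for the arrows. The saddle point and the minima on both sides were optimised once, and every other level we write down is a single point on those structures. Before any energy goes on the board we fix our convention: the level is B3LYP-D3(BJ)/def2-SVP in the gas phase and the energies are given in electronic energy, unless something else is named; a barrier is counted from the separated molecules.

How high is the barrier at the geometry's own level, and what do the other levels make of the same step? How wide is the spread of values that a colleague may quote for this one reaction? We go through the levels name by name: with the saddle point and the minima on both sides kept as optimised at B3LYP-D3(BJ)/def2-SVP, the barrier in electronic energy above the separated molecules in the gas phase comes to 11.4 kcal/mol at B3LYP-D3(BJ)/def2-SVP, 21.7 kcal/mol at B3LYP/def2-SVP, 18.0 kcal/mol at M06-2X/def2-TZVP, 9.7 kcal/mol at PBE0-D3(BJ)/def2-SVP, 13.4 kcal/mol at PBE0-D3(BJ)/def2-TZVP and 18.7 kcal/mol at ωB97M-V/def2-TZVP.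

The reaction energies get a corner of the board to themselves. At the geometry's own level we write a -40.8 kcal/mol reaction energy in electronic energy between the separate, relaxed molecules of the two sides at B3LYP-D3(BJ)/def2-SVP in the gas phase. Next to it goes a -32.9 kcal/mol reaction energy in electronic energy between the separate, relaxed molecules of the two sides at B3LYP/def2-SVP//B3LYP-D3(BJ)/def2-SVP in the gas phase. Below these we note a -40.5 kcal/mol reaction energy in electronic energy between the separate, relaxed molecules of the two sides at M06-2X/def2-TZVP//B3LYP-D3(BJ)/def2-SVP in the gas phase. The next line holds a -51.0 kcal/mol reaction energy in electronic energy between the separate, relaxed molecules of the two sides at PBE0-D3(BJ)/def2-SVP//B3LYP-D3(BJ)/def2-SVP in the gas phase, and beneath it stands a -45.1 kcal/mol reaction energy in electronic energy between the separate, relaxed molecules of the two sides at PBE0-D3(BJ)/def2-TZVP//B3LYP-D3(BJ)/def2-SVP in the gas phase. The last entry in this corner is a -42.6 kcal/mol reaction energy in electronic energy between the separate, relaxed molecules of the two sides at ωB97M-V/def2-TZVP//B3LYP-D3(BJ)/def2-SVP in the gas phase.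

Now the shifts of the barrier against the geometry's own level, in the same order. What does the dispersion term alone do? Here at B3LYP-D3(BJ)/def2-SVP, in electronic energy, the D3(BJ) dispersion term lowers the barrier, counted from the separated molecules, by 10.3 kcal/mol. For the next level, going from B3LYP-D3(BJ)/def2-SVP to M06-2X/def2-TZVP//B3LYP-D3(BJ)/def2-SVP, in electronic energy in the gas phase, raises the barrier, counted from the separated molecules, by 6.5 kcal/mol. Then, going from B3LYP-D3(BJ)/def2-SVP to PBE0-D3(BJ)/def2-SVP//B3LYP-D3(BJ)/def2-SVP, in electronic energy in the gas phase, lowers the barrier, counted from the separated molecules, by 1.7 kcal/mol. With the other basis set on that name, going from B3LYP-D3(BJ)/def2-SVP to PBE0-D3(BJ)/def2-TZVP//B3LYP-D3(BJ)/def2-SVP, in electronic energy in the gas phase, raises the barrier, counted from the separated molecules, by 1.9 kcal/mol. And for the final level on our board, going from B3LYP-D3(BJ)/def2-SVP to ωB97M-V/def2-TZVP//B3LYP-D3(BJ)/def2-SVP, in electronic energy in the gas phase, raises the barrier, counted from the separated molecules, by 7.3 kcal/mol.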